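Student: how would the four-membered ring in `C[C@H:1]1[CH2:8][C@H:7]2OC[C@@H:9]12` come apart, and how high is the climb?

The forecaster thought at once of a four-membered ring splitting into two alkenes. Let me first read the structures with you, then retell that reasoning. The small ring is made of C1, C8, C7 and C9. C1 carries the methyl group, C8 is a methylene carbon, C7 is bonded to the oxygen, and C9 is the other carbon shared with the oxygen-containing ring. C1-C8 breaks and C7-C9 breaks; these two bonds lie across from each other in the small ring. C1-C9 rises to a double bond and C8-C7 rises to a double bond. What remains is the open-chain ether `C=COC/C=C\C`.

Now the reasoning from the structures alone. The forecaster argued that a neat splitting of a saturated four-membered ring is forbidden by orbital symmetry, so the two cleavages should be uneven. It reasoned that stretching C7-C9 would put odd-electron character on C7, and that the neighbouring oxygen lone pair should stabilise it. It thought that cleaving C1-C8 would put such character on the primary C8, which should cost more. The forecaster therefore expected C7-C9 to be the longer of the two at the transition state, and expected C1-C8 to be only somewhat stretched. For the barrier, the forecaster pictured the price of a carbon-carbon single bond, which the opening of the fused rings and the help from oxygen should reduce. The forecaster assumed that the reaction would release energy, and it concluded that the transition state should be central.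

On to the calculation, beginning with geometry. The reacting atoms form a ring of four atoms at the saddle point, and the path has a single stage. The starting structure has C1-C8 measuring 1.56 Å at the reactant end of the path and C7-C9 measuring 1.55 Å. At the saddle point the optimised geometry shows C1-C8 measuring 2.00 Å at the transition state. For this bond, the forecast of 1.95 Å for C1-C8 came out 0.05 Å too short, which counts as a hit. Its partner across the ring appears with C7-C9 measuring 2.00 Å. The forecast of 2.30 Å for C7-C9 came out 0.30 Å too long.

Lengths are one way to look at the bonds; bond orders are another. A word on definitions: the bond orders are of Wiberg's kind, in the IAO basis and the charges are IAO charges, at B3LYP-D3(BJ)/def2-SVP. By that count, C1-C8 has made 55% of its change in bond order at the transition state, and C7-C9 has made 66% of its change in bond order. The two bonds that are to become double carry a bond order of 1.07 for C1-C9 and a bond order of 1.14 for C8-C7. In the calculation, on average the two breaking bonds stand at 60% of their change in bond order. Regarding where the saddle point lies along the path, the blind forecast that the transition state would be central does not hold: the saddle point is late.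

That leaves your question about the height. The convention is this: the level is ωB97M-V/def2-TZVP//B3LYP-D3(BJ)/def2-SVP in the gas phase and the energies are given in electronic energy, unless something else is named; a barrier is counted from the minimum at the reactant end of the path. Between its two ends the step has a reaction energy of -2.9 kcal/mol in electronic energy between the minima at the two ends of the path at ωB97M-V/def2-TZVP//B3LYP-D3(BJ)/def2-SVP in the gas phase. For the climb itself, on the geometries optimised at B3LYP-D3(BJ)/def2-SVP, the saddle point's and those of the minima on both sides, the barrier in electronic energy above the minimum at the reactant end of the path in the gas phase comes to 74.2 kcal/mol at B3LYP-D3(BJ)/def2-SVP, 73.8 kcal/mol at M06-2X/def2-TZVP and 76.5 kcal/mol at ωB97M-V/def2-TZVP. Set against that last value, the blind forecast of 58.0 kcal/mol for the barrier in electronic energy above the minimum at the reactant end of the path at ωB97M-V/def2-TZVP//B3LYP-D3(BJ)/def2-SVP in the gas phase came out 18.5 kcal/mol too low.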